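Begin at the reactant end of the path, before any bond has started to change, with the reaction as drawn: `C[N:2]=[N+:3]=[N-:4].CC(=O)O[C:9]1=[CH:5]CCC1>>CC(=O)O[C@:9]12CCC[C@H:5]1[N:4]=[N:3][N:2]2C`. As drawn, from left to right, this step is a 1,3-dipolar cycloaddition of an azide to an alkene. The azide is methyl azide, `C[N:2]=[N+:3]=[N-:4]`. Its three nitrogens stand in a chain: N2 carries the methyl group and is bonded to N3, N3 bears the formal positive charge, and N4, at the open end of the chain, bears the formal negative charge. The alkene is cyclopentenyl acetate, `CC(=O)O[C:9]1=[CH:5]CCC1`, a carbon ring of five atoms that holds the double bond C9-C5. C9 carries the acetate group through the ester oxygen and has no hydrogen; its remaining neighbour is a ring methylene. C5 carries one hydrogen, and its remaining neighbour is also a ring methylene. Three methylene groups in a row link C5 back to C9. The two alkene carbons thus differ as drawn: one bears an oxygen substituent, the other a hydrogen.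

The labels pair the ends of the azide with the ends of the alkene. N2 meets C9, and N4 meets C5. Two bonds form, N2-C9 and N4-C5. N2-N3 drops to a single bond, and C9-C5 drops to a single bond. N3-N4 is drawn as a double bond on both sides of the arrow, and the product as drawn carries no formal charge on any atom. The new bond N2-C9 therefore joins two substituted atoms: the methyl group sits on the nitrogen end and the acetate group on the carbon end. The new bond N4-C5 joins a nitrogen that bears no substituent to a carbon that bears a hydrogen.

The product is `CC(=O)O[C@:9]12CCC[C@H:5]1[N:4]=[N:3][N:2]2C`. In it, N2, N3, N4, C5 and C9 make up a new ring of five atoms, which shares C9-C5 with the carbon ring. C9 now has four different neighbours: the ester oxygen, N2, C5 and a ring methylene. C5 also has four different neighbours: a hydrogen, N4, C9 and a ring methylene. The acetate group stays on C9 and the methyl group stays on N2, and neither group has a bond on the list of those that change.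

At B3LYP-D3(BJ)/def2-SVP in the gas phase: electronic energies, counted from the complex of the two partners; a bond's progress is the share made of its change in Wiberg bond order between the path's two ends. 18.2 kcal/mol is the barrier, -26.8 kcal/mol the reaction energy. At the saddle point N2-C9 measures 2.21 Å (bond order 0.28) and N4-C5 measures 2.12 Å (bond order 0.36). At the saddle point the two forming bonds have come 32% of their way on the mean; its class, 434 steps computed alike, has a median of 35%, with eight of ten from 26% to 39%: this step lies inside that span. These steps split at their median reaction energy, -21.0 kcal/mol: the more downhill half has its saddle points at a median of 34%, the other half at 37%: in this class the bonds have come less far at the saddle points of the more downhill steps; this step is of the more downhill half. From class to class: of the 87 classes computed alike, the third whose median reaction energies are the most downhill (-107.9 kcal/mol to -31.5 kcal/mol) has its classes' saddle points at a median of 27%, the middle third 39%, the third at the uphill end (-9.5 kcal/mol to +39.7 kcal/mol) 51%; this step's class, at -21.0 kcal/mol, is of the middle third; for related steps textbooks know this direction, the more downhill the earlier the saddle point, as the Hammond postulate. Within 9 points of the median of this step's class: there lie eight of ten or more of its steps, and so much a next step of the class has to allow for; less far the more downhill that next step is.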